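`c1cc([C@H:3]([O:1][CH:5]=[CH2:2])[CH:7]=[CH2:4])co1`

C2-C4 has to form and O1-C3 has to break; every other change in this step is a change of bond order among the same reacting atoms. Whole reaction, for reference: `c1cc([C@H:3]([O:1][CH:5]=[CH2:2])[CH:7]=[CH2:4])co1>>c1cc(/[CH:3]=[CH:7]/[CH2:4][CH2:2][CH:5]=[O:1])co1`.

The reactant, `[CH2:2]=[CH:5][O:1][C@H:3]([CH:7]=[CH2:4])c1ccoc1`, is an ether, and O1 is its oxygen. On one side of O1 stands C5, which bears one hydrogen and is double-bonded to the methylene end C2, so this side is a vinyl group. On the other side stands C3, the one stereogenic carbon as drawn. C3 bears one hydrogen, a furan ring and a second vinyl group, made up of C7 and its methylene end C4. The furan ring is five-membered, with one ring oxygen, and it is attached to C3 through a ring carbon one atom removed from that oxygen. None of the ring's atoms is among the reacting atoms.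

Going round the reacting atoms: O1, C3, C7, C4, C2, C5, and back to O1. That closes a ring of six atoms, and the transition state is a chair. In the same step, C5-O1 rises to a double bond and C3-C7 rises to a double bond, while C2-C5 drops to a single bond and C7-C4 drops to a single bond.

The product, `[O:1]=[CH:5][CH2:2][CH2:4]/[CH:7]=[CH:3]/c1ccoc1`, is an open chain with an aldehyde at one end and the furan ring at the other. O1 is now the aldehyde oxygen on C5, and C5 keeps its hydrogen. From C5 the chain runs through two methylene groups, C2 and then C4, to C7. C7 is double-bonded to C3, and this double bond is drawn (E). The product has no stereogenic carbon as drawn. The furan ring stays on C3, now at the end of the alkene.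

This reaction's class has a card, which rests on 43 reactions of our own computing; each is, as drawn, a Claisen-type [3,3]-sigmatropic rearrangement of an allyl vinyl or allyl aryl ether, sulfide or amine, and has a path that joins its two ends; all of them are computed here along the path that passes through a chair-shaped saddle point and forms the new stereogenic double bond in the (E) form, and start from a 4-substituted allyl vinyl ether. At ωB97M-V/def2-TZVP//B3LYP-D3(BJ)/def2-SVP in the gas phase, all energies are electronic; a barrier counts from the minimum at the reactant end of the path. The card's median barrier is 29.3 kcal/mol, and eight of ten of its barriers lie between 27.7 kcal/mol and 30.9 kcal/mol. Tried on its own members, each left out in turn, the median of the others misses the calculated barrier by 1.2 kcal/mol on the mean; 86% of these estimates lie within two kcal/mol. For this reaction the estimate, the median of the other members, is 29.3 kcal/mol. The barrier from the calculation itself is 27.7 kcal/mol. This barrier lies at the lower edge of the span in which eight of ten of the card's barriers lie. At 1.6 kcal/mol too high, the estimate's miss is about as large as the card's mean error of 1.2 kcal/mol. At the saddle point, C2-C4: between 2.38 Å and 2.52 Å in eight of ten of the card's reactions, 2.48 Å by the card's estimate, 2.53 Å in the calculation; O1-C3: between 1.92 Å and 1.97 Å in eight of ten of the card's reactions, 1.95 Å by the card's estimate, 1.96 Å in the calculation. As judged by how far its bonds have changed, the saddle point is central.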